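The question is how high the barrier of the step `[CH:8]#[N+:9][CH2-:6].Cc1ccc(C[C:2]#[CH:4])cc1>>Cc1ccc(C[C:2]2=[CH:4][CH:8]=[N:9][CH2:6]2)cc1` stands, and which of its several values is meant. In `[CH:4]#[C:2]Cc1ccc(C)cc1`, C2 carries a methylene group that leads to a methyl-substituted benzene ring, and C4 carries one hydrogen. In `[CH:8]#[N+:9][CH2-:6]`, N9 bears the formal positive charge and stands between C8, which bears one hydrogen, and C6, a methylene end with the formal negative charge. C8-C4 and C6-C2 form. C4-C2 and C8-N9 are each drawn triple on the left and double on the right. The product `Cc1ccc(CC2=CC=NC2)cc1` has a five-membered ring that holds one nitrogen.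

The step drawn here, read from left to right, is a 1,3-dipolar cycloaddition of a nitrile ylide to an alkyne.

The forecaster reasoned that a nitrile ylide with no stabilising group on either end should react readily. It thought the unactivated alkyne would slow the addition only a little. The forecaster argued that bending at N9 and lost pi bonding should cost energy, so a barrier would remain above the complex. The forecaster reasoned that two pi bonds would be traded for two new carbon-carbon bonds. It expected the release of the high-energy dipole to make the step exothermic.

Now for the numbers: unless something else is named, an energy here is an electronic energy at ωB97M-V/def2-TZVP on geometries from B3LYP-D3(BJ)/def2-SVP in the gas phase, and a barrier is counted from the complex of the two partners. The calculation arrives at a barrier of 13.5 kcal/mol in electronic energy above the complex of the two partners at ωB97M-V/def2-TZVP//B3LYP-D3(BJ)/def2-SVP in the gas phase. The blind forecast of 9.0 kcal/mol for the barrier in electronic energy above the complex of the two partners at ωB97M-V/def2-TZVP//B3LYP-D3(BJ)/def2-SVP in the gas phase came out 4.5 kcal/mol too low.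

This value is the starting point for the other kinds of energy. Adding the vibrational ground state brings a barrier of 13.9 kcal/mol in electronic energy with zero-point energy above the complex of the two partners at ωB97M-V/def2-TZVP//B3LYP-D3(BJ)/def2-SVP in the gas phase. Enthalpy comes next, with a barrier of 12.9 kcal/mol in enthalpy above the complex of the two partners at ωB97M-V/def2-TZVP//B3LYP-D3(BJ)/def2-SVP in the gas phase. The harmonic treatment then yields a barrier of 15.5 kcal/mol in free energy (harmonic, 1 atm) above the complex of the two partners at ωB97M-V/def2-TZVP//B3LYP-D3(BJ)/def2-SVP in the gas phase. The low-mode treatment leads to a barrier of 15.0 kcal/mol in free energy (low modes after Grimme, 1 atm) above the complex of the two partners at ωB97M-V/def2-TZVP//B3LYP-D3(BJ)/def2-SVP in the gas phase.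

The standard state is the pressure or concentration at which each species is taken to be present when a free energy is quoted; for dissolved species it is a fixed molar concentration. On this footing, the harmonic treatment comes to a barrier of 15.5 kcal/mol in free energy (harmonic, 1 M) above the complex of the two partners at ωB97M-V/def2-TZVP//B3LYP-D3(BJ)/def2-SVP in the gas phase. The low-mode treatment comes to a barrier of 15.0 kcal/mol in free energy (low modes after Grimme, 1 M) above the complex of the two partners at ωB97M-V/def2-TZVP//B3LYP-D3(BJ)/def2-SVP in the gas phase.

The step ends in a -91.4 kcal/mol reaction energy in electronic energy between the minima at the two ends of the path at ωB97M-V/def2-TZVP//B3LYP-D3(BJ)/def2-SVP in the gas phase. The geometry method reports a -88.1 kcal/mol reaction energy in electronic energy between the minima at the two ends of the path at B3LYP-D3(BJ)/def2-SVP in the gas phase. As for where the step leads, the blind forecast of -70.0 kcal/mol for the reaction energy in electronic energy between the minima at the two ends of the path at ωB97M-V/def2-TZVP//B3LYP-D3(BJ)/def2-SVP in the gas phase came out 21.4 kcal/mol too high.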